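Before I trust any barrier, I look at what sits where. The azide `O=[N+]([O-])c1cccc([N:8]=[N+:3]=[N-:9])c1` carries its aromatic ring on N8, and that ring has a nitro group meta to the azide. N9, at the far end, carries no substituent. The alkyne `C[C:1]#[C:2]C(F)F` has a methyl group on C1 and a difluoromethyl group on C2. Put together, the reaction as drawn is `O=[N+]([O-])c1cccc([N:8]=[N+:3]=[N-:9])c1.C[C:1]#[C:2]C(F)F>>C[c:1]1[n:9][n:3][n:8](-c2cccc([N+](=O)[O-])c2)[c:2]1C(F)F`. As drawn, from left to right, this step is a 1,3-dipolar cycloaddition of an azide to an alkyne. N8-C2 forms and N9-C1 forms, so the carbon with the difluoromethyl group ends up beside the nitrogen with the aromatic ring, and the carbon with the methyl group beside N9. The product is a five-membered ring of three nitrogens and two carbons.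

How high is the pass on the way there? And when someone quotes "the barrier", which of several figures for that one saddle point do they mean? Let me settle the bookkeeping: unless something else is named, barriers are counted from the complex of the two partners and given in electronic energy, in the gas phase, at ωB97M-V/def2-TZVP//B3LYP-D3(BJ)/def2-SVP. On that footing the calculation finds a 24.3 kcal/mol barrier above the complex of the two partners, in electronic energy at ωB97M-V/def2-TZVP//B3LYP-D3(BJ)/def2-SVP in the gas phase.

Now I go through the kinds of energy one at a time. With the zero-point term included, the computed figure is a 24.3 kcal/mol barrier above the complex of the two partners, in electronic energy with zero-point energy at ωB97M-V/def2-TZVP//B3LYP-D3(BJ)/def2-SVP in the gas phase. Going from electronic energy to electronic energy with zero-point energy at B3LYP-D3(BJ)/def2-SVP in the gas phase moves the barrier, counted from the complex of the two partners, by 0.0 kcal/mol: the two values count as about the same.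

The enthalpy of activation is the heat that has to go in, at constant pressure, to bring the starting complex up to the saddle point. For this step that comes to a 23.4 kcal/mol barrier above the complex of the two partners, in enthalpy at ωB97M-V/def2-TZVP//B3LYP-D3(BJ)/def2-SVP in the gas phase.

The plain harmonic treatment brings a 26.4 kcal/mol barrier above the complex of the two partners, in free energy (harmonic, 1 atm) at ωB97M-V/def2-TZVP//B3LYP-D3(BJ)/def2-SVP in the gas phase. Going from electronic energy to free energy (harmonic, 1 atm) at B3LYP-D3(BJ)/def2-SVP in the gas phase raises the barrier, counted from the complex of the two partners, by 2.1 kcal/mol.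

What happens with the low modes handled differently? The Grimme treatment brings a 25.5 kcal/mol barrier above the complex of the two partners, in free energy (low modes after Grimme, 1 atm) at ωB97M-V/def2-TZVP//B3LYP-D3(BJ)/def2-SVP in the gas phase.

The standard state is the last setting on my list. Moving it gives, for the harmonic treatment, a 26.4 kcal/mol barrier above the complex of the two partners, in free energy (harmonic, 1 M) at ωB97M-V/def2-TZVP//B3LYP-D3(BJ)/def2-SVP in the gas phase. For the Grimme treatment the same move gives a 25.5 kcal/mol barrier above the complex of the two partners, in free energy (low modes after Grimme, 1 M) at ωB97M-V/def2-TZVP//B3LYP-D3(BJ)/def2-SVP in the gas phase.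

And where does the step lead? The step has a reaction energy of -63.8 kcal/mol between the minima at the two ends of the path, in electronic energy at ωB97M-V/def2-TZVP//B3LYP-D3(BJ)/def2-SVP in the gas phase. The path also shows a reaction energy of -61.4 kcal/mol between the minima at the two ends of the path, in electronic energy at B3LYP-D3(BJ)/def2-SVP in the gas phase.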